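Which of the two ring closures open to `c1cc([C:3]([CH:2]=[C:9]=[O:6])=[O:5])ccn1` and `C[C:1]#[CH:10]` has the lower barrier, and how do their transition states differ?

Both paths begin from these two molecules, and both join the same two atoms of the ketene to the alkyne: the acyl oxygen O5 and the ketene carbon C9. In the ketene, C3 bears the pyridine ring, O5 and C2, while C2 is joined to C9, and C9 carries O6. Each path forms two new bonds, one to O5 and one to C9. Each product holds a six-membered ring with one ring oxygen. In both products, C3-C2 rises to a double bond, O5-C3 drops to a single bond, C2-C9 drops to a single bond and the alkyne's C1-C10 drops to a double bond.

The fork lies in the alkyne, whose two ends are unlike: C1 bears the methyl group and C10 bears hydrogen. On the acyl oxygen path, drawn as `c1cc([C:3]([CH:2]=[C:9]=[O:6])=[O:5])ccn1.C[C:1]#[CH:10]>>C[c:1]1[o:5][c:3](-c2ccncc2)[cH:2][c:9](=[O:6])[cH:10]1`, O5-C1 and C9-C10 form. The ring then reads O5, C1, C10, C9, C2, C3, and the methyl group stands on the ring carbon bonded to O5. On the ketene carbon path, drawn as `c1cc([C:3]([CH:2]=[C:9]=[O:6])=[O:5])ccn1.C[C:1]#[CH:10]>>C[c:1]1[c:9](=[O:6])[cH:2][c:3](-c2ccncc2)[o:5][cH:10]1`, O5-C10 and C9-C1 form. The ring then reads O5, C10, C1, C9, C2, C3, and the methyl group stands on the ring carbon bonded to C9.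

Two questions are open. How far has each new bond come at each transition state, and how high is each barrier?

Bond orders are Wiberg bond orders in the IAO basis and charges are IAO charges, at B3LYP-D3(BJ)/def2-SVP. Take the ketene carbon path, whose transition state has 2.19 Å for O5-C10 and 2.09 Å for C9-C1 at the transition state of the substituted carbon at ketene carbon path. Which of the new bonds has come further? At the transition state of the substituted carbon at ketene carbon path, C9-C1 is further along than O5-C10. The acyl oxygen path shows 2.36 Å for O5-C1 and 1.97 Å for C9-C10 at the transition state of the substituted carbon at acyl oxygen path. Here too the two new bonds differ: at the transition state of the substituted carbon at acyl oxygen path, O5-C1 is less advanced than C9-C10. Where do the transition states stand along their paths? The transition state is early in both paths.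

Now the energies. What follows is electronic energy at ωB97M-V/def2-TZVP on geometries from B3LYP-D3(BJ)/def2-SVP in the gas phase wherever nothing else is named, with each barrier counted from the separated molecules. How high are the two barriers? From the substituted carbon at ketene carbon path to the substituted carbon at acyl oxygen path the barrier in electronic energy above the separated molecules at ωB97M-V/def2-TZVP//B3LYP-D3(BJ)/def2-SVP in the gas phase goes down by 5.0 kcal/mol, from 24.2 kcal/mol to 19.2 kcal/mol. Setting the two paths side by side, the substituted carbon at acyl oxygen path is favoured over the substituted carbon at ketene carbon path, of the paths computed.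

What sets the two transition states apart? Start with the atoms of the ketene. The charge on O5 at the transition state of the substituted carbon at acyl oxygen path, -0.47 e, is more negative than that at the transition state of the substituted carbon at ketene carbon path, -0.44 e. At the ketene carbon itself, the charge on C9 at the transition state of the substituted carbon at ketene carbon path, 0.43 e, and that at the transition state of the substituted carbon at acyl oxygen path, 0.43 e, are about the same. Turning to the alkyne carbons, the ketene carbon path has -0.06 e on C10 at the transition state of the substituted carbon at ketene carbon path and -0.07 e on C1. The acyl oxygen path has 0.16 e on C1 at the transition state of the substituted carbon at acyl oxygen path and -0.26 e on C10.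

And the two products? The reaction energy in electronic energy between the separate, relaxed molecules of the two sides at ωB97M-V/def2-TZVP//B3LYP-D3(BJ)/def2-SVP in the gas phase on the substituted carbon at ketene carbon path, -56.1 kcal/mol, is higher than that on the substituted carbon at acyl oxygen path, -58.1 kcal/mol. Finally, the barrier in electronic energy above the separated molecules at B3LYP-D3(BJ)/def2-SVP in the gas phase on the substituted carbon at acyl oxygen path, 11.6 kcal/mol, is lower than that on the substituted carbon at ketene carbon path, 16.0 kcal/mol.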